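The task is to follow the reaction `Fc1cccc([N:4]=[N+:7]=[N-:1])c1.FC(F)C[C:5]#[CH:3]>>Fc1cccc(-[n:4]2[n:7][n:1][cH:3][c:5]2CC(F)F)c1` along its path, to place its transition state and to state its barrier.

The ring of atoms in which the bonds change has five members: the reacting atoms N4, N7 and N1 of the azide chain and C5 and C3 of the triple bond. The step drawn here, read from left to right, is a 1,3-dipolar cycloaddition of an azide to an alkyne. N4 carries the fluorinated benzene ring, N7 is the middle nitrogen with the formal positive charge, and N1 is the terminal nitrogen with the formal negative charge. C3 is the alkyne carbon that bears hydrogen, and C5 bears the methylene group of the difluoroethyl chain. Two bonds form: N4-C5 closes on the carbon with the chain, and N1-C3 closes on the carbon with the hydrogen. Read round the ring, the atoms run N4, N7, N1, C3, C5 and back to N4. The drawn product carries the fluorinated benzene ring on N4 and the difluoroethyl chain on its ring neighbour C5, while C3 keeps its hydrogen.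

Unless something else is named, barriers are counted from the complex of the two partners and given in electronic energy, in the gas phase, at B3LYP-D3(BJ)/def2-SVP. The bond orders are of Wiberg's kind, in the IAO basis. The atoms to look at are N4 with C5 and N1 with C3. Once 2% of the stretch of the path in which the bonds change lies behind, the electronic energy at B3LYP-D3(BJ)/def2-SVP in the gas phase has come to 13.5 kcal/mol above the complex of the two partners; N4-C5 measures 2.50 Å (bond order 0.07), N1-C3 measures 2.47 Å (0.08).

Where does the transition state lie? The transition state comes at 30% of the stretch of the path in which the bonds change. What stands at that point between N4 and C5, and between N1 and C3? Once 30% of the stretch of the path in which the bonds change lies behind, the electronic energy at B3LYP-D3(BJ)/def2-SVP in the gas phase has come to 20.1 kcal/mol above the complex of the two partners; N4-C5 measures 2.26 Å (bond order 0.25), N1-C3 measures 2.09 Å (0.34). How high is the barrier? The calculation gives a 20.1 kcal/mol barrier in electronic energy above the complex of the two partners at B3LYP-D3(BJ)/def2-SVP in the gas phase, beside a 24.8 kcal/mol barrier in electronic energy above the complex of the two partners at ωB97M-V/def2-TZVP//B3LYP-D3(BJ)/def2-SVP in the gas phase. Is this transition state early or late? Early or late is judged here by the bond orders: on average the two forming bonds have come 23% of their way at the transition state (early under 40%, late over 60%), which makes it early; the place on the way, in per cent of the stretch, is a second measure. Along the path the bonds change in one stage.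

Beyond the barrier the atoms to look at are again N4 with C5 and N1 with C3. Once 97% of the stretch of the path in which the bonds change lies behind, the electronic energy at B3LYP-D3(BJ)/def2-SVP in the gas phase has come to 43.7 kcal/mol below the complex of the two partners; N4-C5 measures 1.49 Å (bond order 1.13), N1-C3 measures 1.38 Å (1.28). From the point at 97% of that stretch the energy has 18.6 kcal/mol yet to fall to the minimum at the product end of the path. Over the step, the calculation finds a -62.3 kcal/mol reaction energy in electronic energy between the minima at the two ends of the path at B3LYP-D3(BJ)/def2-SVP in the gas phase.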